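`C=[N:8][C:5](=C)[C:9](C)=[O:3]`

What bonds change in this step, how large is its barrier, and where does that barrier stand among the steps of its class? In the reactant, C5 bears a methylene end through a carbon-carbon double bond and has N8 and C9 as its other two neighbours; N8 bears a methylene end of its own through a carbon-nitrogen double bond, and C9 bears a methyl group and the carbonyl oxygen O3. The step, as drawn, is `C=[N:8][C:5](=C)[C:9](C)=[O:3]>>C=[N:8][C:9]1(C)[O:3][C:5]1=C`. Sorted by what happens to the bonds, this step stands with steps that start from one molecule, from two public data sets, recomputed alike, in which likewise a carbon-nitrogen bond forms, a carbon-oxygen bond forms, a carbon-nitrogen bond breaks and a carbon-oxygen double bond becomes a single bond. The sorting looks at the changing bonds and at which of them share an atom, at nothing beyond in the molecule; the members hold up to 9 non-hydrogen atoms.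

The reactant is an open chain with no ring: the imine nitrogen and the acetyl group sit on the same carbon, C5. N8 changes its partner from C5 to C9: C5-N8 breaks and C9-N8 forms. O3 takes up a bond to C5: C5-O3 forms, and C9-O3 drops to a single bond. At the saddle point the reacting atoms C5, N8, C9 and O3 form a ring of four atoms. New in the product is a three-membered ring of C5, C9 and O3, an oxirane. C9 now bears the methyl group, N8 and O3; C5 bears O3 and its methylene end, outside the ring.

Electronic energies in the gas phase, barriers from the minimum at the reactant end of the path; both levels on geometries from B3LYP-D3(BJ)/def2-SVP. This step's barrier is 94.2 kcal/mol at B3LYP-D3(BJ)/def2-SVP and 93.1 kcal/mol at ωB97M-V/def2-TZVP: it moves by -1.1 kcal/mol. The 109 steps of its class computed alike show -2.7 kcal/mol in the median for that change, eight of ten between -5.6 kcal/mol and +1.6 kcal/mol: this step lies inside that span. The class moves by -2.7 kcal/mol in the median, by less than its allowance; on a single step the median may help or not; for a next step of this class computed alike, add the class's median to its barrier at B3LYP-D3(BJ)/def2-SVP and allow 4.3 kcal/mol either way for the barrier at ωB97M-V/def2-TZVP: it held in eight of ten or more of these steps. This step's own barriers, 94.2 kcal/mol at B3LYP-D3(BJ)/def2-SVP and 93.1 kcal/mol at ωB97M-V/def2-TZVP, differ by 1.1 kcal/mol; adding the median gives 91.5 kcal/mol and leaves 1.6 kcal/mol: within the allowance; here the barrier at B3LYP-D3(BJ)/def2-SVP taken as it is lies nearer than the sum. The 109 steps counted include this step.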